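Which bonds have to be made and broken in `FC(F)(F)[C:8]#[CH:7].C[BH:3]C>>C[B:3](C)/[CH:7]=[CH:8]/C(F)(F)F`? C7-B3 and C8-H3 form, and B3-H3 breaks.

As drawn, from left to right, this step is a hydroboration of an alkyne by a free monomeric borane, boron and hydrogen adding to one side over four centres.

What are the two molecules? The alkyne `FC(F)(F)[C:8]#[CH:7]` is a three-carbon chain: terminal C7 bears one hydrogen, and C8, at the other end of the triple bond, bears the trifluoromethyl group. The borane `C[BH:3]C` has three substituents on B3: two methyl groups and H3.

Where do the two new bonds stand? Both stand on the carbons of the triple bond, one on each: boron on the terminal carbon, hydrogen on the carbon that carries the trifluoromethyl group.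

What is new in the product `C[B:3](C)/[CH:7]=[CH:8]/C(F)(F)F`? C7-C8, drawn triple in the alkyne, is drawn double here, with the boron on C7 beside one hydrogen and the former H3 on C8 beside the trifluoromethyl group.

In this class two molecules meet at the saddle point; its barriers here are measured from the separated molecules, at B3LYP-D3(BJ)/def2-SVP, on that level's own geometries and harmonic frequencies, each gas ideal at 1 atm, 298.15 K. Three terms lead from the electronic barrier to the free energy of activation: zero-point energy, thermal enthalpy, and minus the temperature times the entropy, each as a change. In electronic energy the barrier is 2.3 kcal/mol, in free energy 15.2 kcal/mol: this step's correction comes to +12.9 kcal/mol. Taken alone the entropy term amounts to +11.8 kcal/mol; joining two freely moving molecules into one unit at the saddle point trades translation and rotation for vibration.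

76 steps of the class are counted: their median correction is +13.5 kcal/mol, and four of five run from +10.9 kcal/mol to +14.5 kcal/mol; this step's correction lies inside that range. A margin of 2.6 kcal/mol around the electronic barrier plus 13.5 kcal/mol took in at least four in five of these steps: keep it for a further step. For this step the sum is 15.8 kcal/mol, the computed barrier 15.2 kcal/mol: a gap of 0.6 kcal/mol, inside the margin.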